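Given one dipole and one alkene, which of four ways of closing a ring has the lowest barrier, and does anything else go along with it? A careful reader begins with what has to be known: the atoms. The dipole `COC(=O)C[N+:2](=[CH2:4])[O-:3]` has its middle atom N2 between C4 and O3, and N2 also carries a methylene linked to the ester group. The alkene `CCC[CH:7]=[CH2:8]` has a propyl group on C7 and a plain methylene end at C8.

Two orientations can join them. One is drawn as `COC(=O)C[N+:2](=[CH2:4])[O-:3].CCC[CH:7]=[CH2:8]>>CCC[C@H:7]1[CH2:4][N:2](CC(=O)OC)[O:3][CH2:8]1`: C4-C7 forms and O3-C8 forms. The other is drawn as `COC(=O)C[N+:2](=[CH2:4])[O-:3].CCC[CH:7]=[CH2:8]>>CCC[C@H:7]1[O:3][N:2](CC(=O)OC)[CH2:4][CH2:8]1`: C4-C8 forms and O3-C7 forms. Either product holds a ring of five atoms. C4-N2 drops to a single bond in each, and C7-C8 drops to a single bond.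

Each orientation comes under two names: exo substituted carbon at carbon and endo substituted carbon at carbon for the one, exo substituted carbon at oxygen and endo substituted carbon at oxygen for the other. The products of the pair at oxygen, `CCC[C@H:7]1[CH2:8][CH2:4][N:2](CC(=O)OC)[O:3]1` and `CCC[C@@H:7]1[CH2:8][CH2:4][N:2](CC(=O)OC)[O:3]1`, are mirror images, but the drawn configuration at C7 is arbitrary: each path gives both enantiomers.

Does the orientation matter? Does the name? How far has each new bond come at the transition state, and how high is each barrier? The drawings leave all of that open.

Measuring a bond's progress needs a convention: charges are IAO charges and bond orders are Wiberg bond orders in the IAO basis, at B3LYP-D3(BJ)/def2-SVP. Take the paths that join C7 to C4. C4-C7 stands at 39% of its change in bond order at the transition state of the exo substituted carbon at carbon path, and O3-C8 stands at 35% of its change in bond order. Beside these, C4-C7 stands at 41% of its change in bond order at the transition state of the endo substituted carbon at carbon path, and O3-C8 stands at 35% of its change in bond order. Now the paths that join C7 to O3. C4-C8 stands at 39% of its change in bond order at the transition state of the endo substituted carbon at oxygen path, and O3-C7 stands at 32% of its change in bond order. Beside these, C4-C8 stands at 40% of its change in bond order at the transition state of the exo substituted carbon at oxygen path, and O3-C7 stands at 32% of its change in bond order. Where do these positions place the saddle points? The transition state is early in all four paths.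

What do the two alkene carbons carry at that point? The calculation places -0.16 e on C7 at the transition state of the exo substituted carbon at carbon path and -0.23 e on C8. Set beside these stand -0.07 e on C7 at the transition state of the exo substituted carbon at oxygen path and -0.33 e on C8.

Now the question of height. Unless something else is named, an energy here is an electronic energy at ωB97M-V/def2-TZVP on geometries from B3LYP-D3(BJ)/def2-SVP in the gas phase and a barrier is counted from the separated molecules. The calculation comes to a 12.9 kcal/mol barrier in electronic energy above the separated molecules at ωB97M-V/def2-TZVP//B3LYP-D3(BJ)/def2-SVP in the gas phase on the exo substituted carbon at carbon path. Beside that stands a 12.3 kcal/mol barrier in electronic energy above the separated molecules at ωB97M-V/def2-TZVP//B3LYP-D3(BJ)/def2-SVP in the gas phase on the endo substituted carbon at oxygen path. Next comes a 13.5 kcal/mol barrier in electronic energy above the separated molecules at ωB97M-V/def2-TZVP//B3LYP-D3(BJ)/def2-SVP in the gas phase on the endo substituted carbon at carbon path. The fourth member shows a 10.4 kcal/mol barrier in electronic energy above the separated molecules at ωB97M-V/def2-TZVP//B3LYP-D3(BJ)/def2-SVP in the gas phase on the exo substituted carbon at oxygen path. The lowest barrier in electronic energy above the separated molecules at ωB97M-V/def2-TZVP//B3LYP-D3(BJ)/def2-SVP in the gas phase in the series is 10.4 kcal/mol, on the exo substituted carbon at oxygen path.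

What of the pair at oxygen, alike in bonds and apart in name? The exo substituted carbon at oxygen path is favoured over the endo substituted carbon at oxygen path, of the paths computed, and from the endo substituted carbon at oxygen path to the exo substituted carbon at oxygen path the barrier in electronic energy above the separated molecules at ωB97M-V/def2-TZVP//B3LYP-D3(BJ)/def2-SVP in the gas phase goes down by 1.9 kcal/mol, from 12.3 kcal/mol to 10.4 kcal/mol. And across the two orientations? From the exo substituted carbon at carbon path to the exo substituted carbon at oxygen path the barrier in electronic energy above the separated molecules at ωB97M-V/def2-TZVP//B3LYP-D3(BJ)/def2-SVP in the gas phase goes down by 2.5 kcal/mol, from 12.9 kcal/mol to 10.4 kcal/mol. The barrier in electronic energy above the separated molecules at ωB97M-V/def2-TZVP//B3LYP-D3(BJ)/def2-SVP in the gas phase on the endo substituted carbon at oxygen path, 12.3 kcal/mol, and that on the exo substituted carbon at carbon path, 12.9 kcal/mol, are about the same.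

Now the reaction energies. In rising order of the reaction energy in electronic energy between the separate, relaxed molecules of the two sides at ωB97M-V/def2-TZVP//B3LYP-D3(BJ)/def2-SVP in the gas phase: the exo substituted carbon at oxygen path, -38.6 kcal/mol; the endo substituted carbon at oxygen path, -37.5 kcal/mol; the endo substituted carbon at carbon path, -35.8 kcal/mol, and the exo substituted carbon at carbon path, -35.8 kcal/mol, about the same. Since both paths at oxygen give the same racemic product, the gap between their reaction energies can only come from the conformers computed. Does the reaction energy go along with the barrier here? Among the four paths, in every pair that differs in both, the lower barrier in electronic energy above the separated molecules at ωB97M-V/def2-TZVP//B3LYP-D3(BJ)/def2-SVP in the gas phase goes with the lower reaction energy between the separate, relaxed molecules of the two sides.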